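In `c1cc([C:11]2=[CH:10][C@H:7]3[CH:9]=[CH:4][C@@H:5]2[CH2:3][CH2:8]3)ccn1>>c1cc(-[c:11]2[cH:5][cH:4][cH:9][cH:7][cH:10]2)ccn1.[CH2:3]=[CH2:8]` the bonds that have to go are C5-C3 and C7-C8, and no new bond has to be made between atoms that start apart. As drawn, from left to right, this step is a retro-Diels-Alder loss of an alkene from a bicyclooctadiene to an arene.

The reactant, `[CH:9]1=[CH:4][C@@H:5]2[CH2:3][CH2:8][C@H:7]1[CH:10]=[C:11]2c1ccncc1`, has two bridgehead carbons, C5 and C7, each carrying one hydrogen. Three two-carbon bridges join them: C11 and C10, joined by a double bond; C4 and C9, joined by a second double bond; and C3 and C8, a saturated bridge of two methylene groups. A pyridine ring is attached at C11 through the carbon opposite its nitrogen, and C11 carries no hydrogen.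

The product side holds two separate molecules. One is `[cH:9]1[cH:4][cH:5][c:11](-c2ccncc2)[cH:10][cH:7]1`, a pyridine with a phenyl group on the carbon opposite the nitrogen. The other is ethylene, `[CH2:3]=[CH2:8]`, made of C3 and C8, and its C8-C3 bond rises to a double bond. The phenyl ring is built from C11, C5, C4, C9, C7 and C10. C5-C4, C5-C11, C9-C7 and C7-C10, single in the reactant, gain double-bond character as bonds of that ring. C4-C9 and C10-C11, drawn double in the reactant, become ring bonds of the same phenyl group.

The comparison is of electronic energies in the gas phase; by reaction energy is meant the difference between the separate, relaxed molecules of the two sides; one set of geometries, optimised at B3LYP-D3(BJ)/def2-SVP, serves both levels. At M06-2X/def2-TZVP this step's reaction energy is -1.2 kcal/mol; at ωB97M-V/def2-TZVP it is 1.7 kcal/mol; that is a shift of +2.9 kcal/mol; the reaction energy's sign turns between the two levels. Among the 174 steps counted for this class, the shift has its median at +3.3 kcal/mol; +2.9 kcal/mol to +3.8 kcal/mol holds eight of ten; among those counted, this step lies at the lower end of that span. Given a further step of the class, its reaction energy at M06-2X/def2-TZVP plus 3.3 kcal/mol stands for the one at ωB97M-V/def2-TZVP, usually to within 0.5 kcal/mol (how far that span reaches from its median); such a margin covers the move from one level to the other and says nothing of the error left at the second. Worked on this step, -1.2 kcal/mol plus 3.3 kcal/mol makes 2.1 kcal/mol, where ωB97M-V/def2-TZVP gives 1.7 kcal/mol; the difference, 0.4 kcal/mol, is inside the margin; if the 3.3 kcal/mol is left out, the gap comes to 2.9 kcal/mol.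

How often such an estimate holds was counted on some computed cases of the class; for further cases it may hold less often.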